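`[O:5]=[CH2:1].C=C(C)[C:6](O)([OH:8])[CH3:3]`

Two hydrogens and a double bond to O5 are all that C1 of formaldehyde carries, while C6 of the geminal diol bears the methyl carbon C3, the hydroxyl group H8-O8, another hydroxyl group and an isopropenyl group: `[O:5]=[CH2:1].C=C(C)[C:6](O)([OH:8])[CH3:3]>>C=C(C)[C:6](O)=[O:8].[OH:5][CH2:1][CH3:3]`. The bonds that change in this step: a carbon-carbon bond forms, a hydrogen-oxygen bond forms, a carbon-carbon bond breaks, a hydrogen-oxygen bond breaks, a carbon-oxygen single bond becomes a double bond and a carbon-oxygen double bond becomes a single bond; the members of its class, steps that start from two molecules, drawn from a public data set and recomputed here, share this pattern. Of a structure only the changing bonds, and which of them have an atom in common, decide on membership; 10 non-hydrogen atoms is the largest member's size. Next to C6 lies the alkene carbon of the isopropenyl group, which carries a methyl group and a terminal methylene. C3 carries three hydrogens, and C6 carries none. All four species are neutral as drawn, and none contains a ring. Two atoms pass from the diol to formaldehyde in this one step, a carbon and a hydrogen. The methyl carbon C3 passes from C6 to C1: C3-C6 breaks and C1-C3 forms. The hydrogen H8 passes from O8 to O5: H8-O8 breaks and O5-H8 forms. Meanwhile C6-O8 rises to a double bond and C1-O5 drops to a single bond. At the saddle point the reacting atoms C1, C3, C6, O8, H8 and O5 form a ring of six atoms. New in the products are the carboxyl group of methacrylic acid, with O8 as its carbonyl oxygen on C6, and the ethanol skeleton, in which C1 bears C3 and the hydroxyl group O5-H8. Barriers from the separated molecules, in electronic energy, in the gas phase, on geometries optimised at B3LYP-D3(BJ)/def2-SVP. This step's barrier reads 48.4 kcal/mol at B3LYP-D3(BJ)/def2-SVP and 60.6 kcal/mol at ωB97M-V/def2-TZVP, a move by +12.2 kcal/mol. The 119 steps of its class computed alike show +9.9 kcal/mol in the median for that change, eight of ten between +7.4 kcal/mol and +12.7 kcal/mol: this step lies inside that span. Add the class's median to a barrier at B3LYP-D3(BJ)/def2-SVP: in eight of ten or more of these steps the sum lay within 2.8 kcal/mol of the barrier at ωB97M-V/def2-TZVP; on a next step of the class allow for as much. This step's own two misses: 12.2 kcal/mol with nothing added, 2.3 kcal/mol with the median added (58.3 kcal/mol against 60.6 kcal/mol); the second is within the allowance. The 119 steps counted include this step.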